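Two bonds have to be made in `[CH:8]#[N+:6][NH-:9].N#C[C:4]1=[CH:2]C(=O)C=CC1=O>>N#C[C@:4]12C(=O)C=CC(=O)[C@H:2]1[NH:9][N:6]=[CH:8]2`: C8-C4 and N9-C2. C4-C2, drawn double on the left, drops to a single bond. C8-N6 is drawn triple on the left and double on the right.

The step drawn here, read from left to right, is a 1,3-dipolar cycloaddition of a nitrile imine to an alkene.

Partner A is `[CH:8]#[N+:6][NH-:9]`, which bears N6, C8 and N9, and partner B is `N#C[C:4]1=[CH:2]C(=O)C=CC1=O`, which bears C2 and C4.

Now the groups around the reacting atoms. In partner A, C8 and N9 each carry one hydrogen, and N6 stands between them. The formal positive charge lies on N6 and the formal negative charge on N9. Partner B is a six-membered ring with two carbonyl groups. C4 bears the cyano group and C2 bears a hydrogen, and each of these two ring atoms is bonded to a carbonyl carbon. The new ring of the product holds five atoms: C4, C2, N9, N6 and C8.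

The two ends of the reacting double bond carry different groups, and the two ends of partner A are different atoms. Do the two new bonds form in the same stretch of the path, or does one wait for the other? For tracking the change, by bond order is meant the Wiberg bond order in the IAO basis, by charge the IAO charge, at B3LYP-D3(BJ)/def2-SVP. Along the path the bonds change in one stage, and along the path N9-C2 and C8-C4 change together.

How long are the new bonds at the saddle point? The optimised transition state shows C8-C4 at 2.33 Å and N9-C2 at 2.22 Å at the transition state. The closed ring shows C8-C4 measuring 1.54 Å at the product end of the path and N9-C2 measuring 1.47 Å.

Which of the two has come further? The bond order of C8-C4 at the transition state, 0.23, is smaller than that of N9-C2, 0.29. C8-C4 has covered 23% of the way to its product bond order at the transition state, and N9-C2 has covered 28% of the way to its product bond order. At the transition state, N9-C2 and C8-C4 are about equally far along. The bonds drawn as multiple on the left carry a bond order of 1.45 for C4-C2 at the transition state and a bond order of 2.17 for C8-N6.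

Where between reactant and product does this point lie? On average the two forming bonds stand at 26% of their change in bond order, and this is an early transition state.

Which partner gives electrons? The gap from the HOMO of partner A to the LUMO of partner B at B3LYP-D3(BJ)/def2-SVP, 2.2 eV, is smaller than the gap from the HOMO of partner B to the LUMO of partner A at B3LYP-D3(BJ)/def2-SVP, 7.5 eV. In the calculation, partner A has given up 0.22 e of charge at the transition state, and partner B has taken up 0.22 e of charge at the transition state.

What does it cost to bend each partner into shape? From here on energies enter, and the level is ωB97X-D/def2-TZVP//B3LYP-D3(BJ)/def2-SVP in the gas phase and the energies are given in enthalpy, unless something else is named; a barrier is counted from the separated molecules. The electronic distortion energy of partner B at B3LYP-D3(BJ)/def2-SVP in the gas phase, 4.3 kcal/mol, is smaller than that of partner A, 12.7 kcal/mol. Against this cost stands an electronic interaction energy of -21.8 kcal/mol between the two distorted partners at the transition state at B3LYP-D3(BJ)/def2-SVP in the gas phase.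

How high is the step? The calculation gives a barrier in enthalpy above the separated molecules at ωB97X-D/def2-TZVP//B3LYP-D3(BJ)/def2-SVP in the gas phase that comes to 1.4 kcal/mol. The two partners also form a complex, and the step has a barrier in enthalpy above the complex of the two partners at ωB97X-D/def2-TZVP//B3LYP-D3(BJ)/def2-SVP in the gas phase that comes to 7.0 kcal/mol.

Where does the step end? The closed ring lies at the end of a -53.0 kcal/mol reaction energy in enthalpy between the separate, relaxed molecules of the two sides at ωB97X-D/def2-TZVP//B3LYP-D3(BJ)/def2-SVP in the gas phase.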